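Notes to self on this step, starting at the reactant end, with every bond as drawn on the left. The reaction: `C/[N:6]=[N+:5](\C)[N-:4]C1CC1.C[CH:3]=[CH2:9]>>C[N:6]1[N:5](C)[N:4](C2CC2)[CH2:9][C@@H:3]1C`. The step drawn here, read from left to right, is a 1,3-dipolar cycloaddition of an azimine to an alkene.

On the left stand two molecules. In `C/[N:6]=[N+:5](\C)[N-:4]C1CC1` three nitrogens form an open chain. N6 carries a methyl group and is double-bonded to N5; N5 carries the second methyl group and the formal positive charge; N4 carries the formal negative charge and a cyclopropyl ring. In `C[CH:3]=[CH2:9]` the double bond joins C3, which bears a methyl group, to C9, the terminal methylene carbon.

Reading across the arrow, two bonds form: N6-C3 and N4-C9. Each outer nitrogen of the chain picks up one alkene carbon, so a ring closes. The product as drawn, `C[N:6]1[N:5](C)[N:4](C2CC2)[CH2:9][C@@H:3]1C`, has a ring of five atoms, running N6, N5, N4, C9, C3, and it carries no formal charges. N6-N5 drops to a single bond, and C3-C9 drops to a single bond. The cyclopropyl ring stays on N4, and the methyl groups stay on N6 and N5. C3 keeps its methyl group and is drawn as a stereocentre in the product.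

Conventions for these notes come next. Unless something else is named, barriers are counted from the complex of the two partners and given in electronic energy, in the gas phase, at B3LYP-D3(BJ)/def2-SVP. By bond order is meant the Wiberg bond order in the IAO basis.

Now the path, read from the reactant end. The two distances to watch are N6-C3 and N4-C9. 1% of the way along the stretch of the path in which the bonds change, the electronic energy at B3LYP-D3(BJ)/def2-SVP in the gas phase lies 5.5 kcal/mol above the complex of the two partners; N6-C3 measures 2.70 Å (bond order 0.05), N4-C9 measures 2.69 Å (0.05).

Where does the transition state lie on that stretch? 52% of the stretch of the path in which the bonds change lies before the transition state.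

And how far have the forming bonds come at that point? At the transition state the two forming bonds stand, on average, at 38% of their change in bond order; under 40% counts as early and over 60% as late, so it is early; the per cent of the stretch measures something else, the place on the way.

How high is the transition state? The saddle point carries a barrier of 13.3 kcal/mol above the complex of the two partners, in electronic energy at B3LYP-D3(BJ)/def2-SVP in the gas phase. Beside it stands a barrier of 16.6 kcal/mol above the complex of the two partners, in electronic energy at ωB97M-V/def2-TZVP//B3LYP-D3(BJ)/def2-SVP in the gas phase.

Do N6-C3 and N4-C9 change together or one after the other? Along the path N4-C9 and N6-C3 change together.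

Where does each of the two reach its midpoint? N6-C3 is half changed at 60% of the stretch of the path in which the bonds change, and N4-C9 is half changed at 60% of that stretch.

Look once more at N6-C3 and N4-C9. 97% of the way along the stretch of the path in which the bonds change, the electronic energy at B3LYP-D3(BJ)/def2-SVP in the gas phase lies 18.7 kcal/mol below the complex of the two partners; N6-C3 measures 1.60 Å (bond order 0.90), N4-C9 measures 1.59 Å (0.92).

The path goes on beyond the point at 97% of that stretch: the energy there is still 10.4 kcal/mol above the minimum at the product end of the path. The calculation gives a reaction energy that comes to -29.1 kcal/mol between the minima at the two ends of the path, in electronic energy at B3LYP-D3(BJ)/def2-SVP in the gas phase.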